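In `C=[C:4]([O:5][C:9](=C)C)[N:6](C)O>>C=[C:9](C)[N:6](C)O.C=[C:4]=[O:5]`, oxygen O5 joins two alkene carbons: C4 bears a methylene end and the nitrogen N6, C9 bears a methylene end and a methyl group, and N6 carries a methyl group and a hydroxyl group. Sorted by what happens to the bonds, this step stands with steps that start from one molecule, from two public data sets, recomputed alike, in which likewise a carbon-nitrogen bond forms, a carbon-nitrogen bond breaks, a carbon-oxygen bond breaks and a carbon-oxygen single bond becomes a double bond. Membership goes by the changing bonds and by which of them share an atom, not by what else the molecule bears; the largest member has 10 non-hydrogen atoms. The reactant is an open-chain ether with an alkenyl group on each side of O5. C4 is at once an alkene carbon, an ether carbon and an amine carbon, and C9 has no nitrogen on it in the reactant. The step transfers N6 from C4 to C9: N6-C9 forms, N6-C4 breaks and C9-O5 breaks, while C4-O5 rises to a double bond. At the saddle point the reacting atoms N6, C4, O5 and C9 form a ring of four atoms. The step gives two molecules. One is ketene, `C=[C:4]=[O:5]`, with C4 bonded to its methylene carbon and to O5 and to nothing else. The other is `C=[C:9](C)[N:6](C)O`, in which C9 now bears N6 along with its methylene end and its methyl group. Both barriers are electronic energies in the gas phase, counted from the minimum at the reactant end of the path, on geometries from B3LYP-D3(BJ)/def2-SVP. This step's barrier is 47.9 kcal/mol at B3LYP/def2-SVP and 46.3 kcal/mol at B3LYP-D3(BJ)/def2-SVP: it moves by -1.6 kcal/mol. Among the 128 steps of its class computed alike the median move is -0.9 kcal/mol; between -2.0 kcal/mol and -0.4 kcal/mol lie eight of ten: this step lies inside that span. The class's median move, -0.9 kcal/mol, is smaller than the allowance, so it is the allowance that counts; for a next step of this class computed alike, add the class's median to its barrier at B3LYP/def2-SVP and allow 1.1 kcal/mol either way for the barrier at B3LYP-D3(BJ)/def2-SVP: of the steps counted, eight of ten or more bear that out. Left as it stands, this step's 47.9 kcal/mol at B3LYP/def2-SVP lies 1.6 kcal/mol from its barrier at B3LYP-D3(BJ)/def2-SVP; the sum with the median, 47.0 kcal/mol, is 0.7 kcal/mol off, within the allowance. The 128 steps counted include this step.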